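Question: for the step `O=[N+]([O-])[C:5](=[CH2:7])[CH2:3][S:6][C:2]#[N:4]>>O=[N+]([O-])[C:5]([CH2:7][N:4]=[C:2]=[S:6])=[CH2:3]`, state where the transition state lies on the path and how high the barrier stands.

Answer: N4-C7 has to form and S6-C3 has to break. In the reactant, S6 is bonded to the methylene carbon C3 and to C2, and C2 carries N4 through a triple bond. C3 is bonded to C5, C5 carries the nitro group, and C5 is double-bonded to the methylene end C7. In the product, N4 is bonded to C7, C2 is double-bonded to both N4 and S6, and C5 is double-bonded to C3, which is now the methylene end. The nitro group on C5 is drawn alike on both sides.

The drawing also changes the bonds of the chain between the two reacting ends. C2-S6 rises to a double bond. C3-C5 rises to a double bond. C5-C7 drops to a single bond. N4-C2 is drawn triple on the left and double on the right. The atoms N4, C2, S6, C3, C5 and C7 stand in one chain, and N4 and C7 are its two ends. At the transition state these reacting atoms form a ring of six atoms.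

The step drawn here, read from left to right, is a [3,3]-sigmatropic rearrangement of an allylic cyanate or thiocyanate to an isocyanate or isothiocyanate.

The path now has to be followed from the reactant end. What follows is electronic energy at B3LYP-D3(BJ)/def2-SVP in the gas phase, with each barrier counted from the minimum at the reactant end of the path, wherever nothing else is named. For the bonds, the charges are IAO charges and the bond orders are of Wiberg's kind, in the IAO basis.

Look at N4-C7 and S6-C3: at 2% of the stretch of the path in which the bonds change, the electronic energy at B3LYP-D3(BJ)/def2-SVP in the gas phase is 6.9 kcal/mol above the minimum at the reactant end of the path, with N4-C7 at 2.64 Å (bond order 0.04), S6-C3 at 1.96 Å (0.86).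

Where does the transition state lie? The transition state is reached at 43% of the stretch of the path in which the bonds change.

How high does the energy stand there? The calculation gives a barrier of 18.8 kcal/mol at B3LYP-D3(BJ)/def2-SVP in the gas phase, in electronic energy, above the minimum at the reactant end of the path. Beside it stands a barrier of 26.6 kcal/mol at ωB97M-V/def2-TZVP//B3LYP-D3(BJ)/def2-SVP in the gas phase, in electronic energy, above the minimum at the reactant end of the path.

How far have the bond changes come at the transition state? Judged by how far the bond changes have come at the transition state, 46% on average (under 40% early, over 60% late), the transition state is central; the per cent of the stretch says where it lies on the way, which is another measure. The path runs in one stage.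

Now return to N4-C7 and S6-C3: at 51% of the stretch of the path in which the bonds change, the electronic energy at B3LYP-D3(BJ)/def2-SVP in the gas phase is 18.1 kcal/mol above the minimum at the reactant end of the path, with N4-C7 at 1.94 Å (bond order 0.48), S6-C3 at 2.54 Å (0.31).

The point at 51% of that stretch is not the path's end: its energy stands 28.9 kcal/mol above the minimum at the product end of the path. The step as a whole carries a -10.8 kcal/mol reaction energy at B3LYP-D3(BJ)/def2-SVP in the gas phase, in electronic energy, between the minima at the two ends of the path. B3LYP-D3(BJ)/def2-SVP puts this step's reaction energy too low: on the same geometries ωB97M-V/def2-TZVP gives -2.4 kcal/mol.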